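Start with what you can read off the drawing: which groups sit on or next to the reacting atoms in `CC(=O)OC[C:5]([N-:1][N+:2]#[C:4]C)=[O:8]>>CC(=O)OC[c:5]1[n:1][n:2][c:4](C)[o:8]1`. As drawn, from left to right, this step is a ring closure of an N-acyl nitrile imine to a 1,3,4-oxadiazole. What stands on the left? A single open chain with two formal charges on it. At one end C4 bears a methyl group, and a triple bond joins C4 to N2, which carries the positive charge. N2 is bonded to N1, which carries the negative charge. N1 is bonded to C5, a carbonyl carbon, and a double bond joins C5 to O8. The third group on C5 is a methylene, and that methylene carries an acetoxy group through the ester oxygen. You now have a run of five atoms: C4, N2, N1, C5, O8. None of the five bears a hydrogen. What lies beyond the run? The methyl group on C4, and on C5 the methylene with its ester group, whose bonds stay as drawn on both sides. Which atoms have to meet? Look at the two ends of the run, C4 and O8. They are unbonded on the left, with three atoms between them. C4-O8 forms, and it is the one new bond of the step. Nothing breaks: every link of the run is still there on the right. What happens to the bonds already in place? C5-O8 drops to a single bond, N1-C5 rises to a double bond, and C4-N2 drops from a triple to a double bond. What do you get on the right? A new five-membered ring of O8, C4, N2, N1 and C5, with both formal charges gone, the methyl group now on ring atom C4 and the acetoxymethyl group on ring atom C5. Counted from the reactant at its lowest located minimum: electronic energies, gas phase, geometries from B3LYP-D3(BJ)/def2-SVP throughout. Between M06-2X/def2-TZVP and ωB97M-V/def2-TZVP this step's barrier moves by -3.3 kcal/mol: from 8.7 kcal/mol to 5.4 kcal/mol. Eight of ten of the 97 steps of its class computed alike show a move between -3.4 kcal/mol and -3.1 kcal/mol, with a median of -3.2 kcal/mol: this step lies inside that span. For a next step of this class computed alike: add the class's median to the barrier at M06-2X/def2-TZVP and allow for 0.2 kcal/mol: in eight of ten or more of these steps the sum lay that near the barrier at ωB97M-V/def2-TZVP. This step's own sum, 5.5 kcal/mol, misses its barrier at ωB97M-V/def2-TZVP by 0.1 kcal/mol: within the allowance; without the median added the miss is 3.3 kcal/mol; this step is one of the 97 steps counted.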